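`Fc1ccccc1[C:6]#[N+:5][S-:1].c1coc([C:8]#[CH:2])n1>>Fc1ccccc1-[c:6]1[n:5][s:1][c:8](-c2ncco2)[cH:2]1`

`COC(=O)C[C:6]#[N+:5][S-:1].c1coc([C:8]#[CH:2])n1>>COC(=O)C[c:6]1[n:5][s:1][c:8](-c2ncco2)[cH:2]1`

The pair shown is made of two reactions of a single class: from left to right as drawn, a 1,3-dipolar cycloaddition of a nitrile sulfide to an alkyne each time.

Both the 2-fluorophenyl member and the (methoxycarbonyl)methyl member take the same alkyne, `c1coc([C:8]#[CH:2])n1`, with the oxazole ring on C8 and a hydrogen on C2. Its partner on the left-hand side is a nitrile sulfide, a chain of C6, N5 and S1: `Fc1ccccc1[C:6]#[N+:5][S-:1]` in the 2-fluorophenyl member and `COC(=O)C[C:6]#[N+:5][S-:1]` in the (methoxycarbonyl)methyl member. The right-hand side of each reaction is a single molecule with a new five-membered ring, an isothiazole: `Fc1ccccc1-[c:6]1[n:5][s:1][c:8](-c2ncco2)[cH:2]1` and `COC(=O)C[c:6]1[n:5][s:1][c:8](-c2ncco2)[cH:2]1`. The ring runs through C6, N5, S1, C8 and C2, in that order. Two bonds are new on the right-hand side: C6-C2 forms, and S1-C8 forms. No drawn bond breaks: C6-N5 and C2-C8, triple bonds on the left-hand side, are ring bonds on the right-hand side.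

The one thing changed from member to member is the group on C6. In the 2-fluorophenyl member it is a benzene ring with fluorine on the carbon next to the point of attachment. In the (methoxycarbonyl)methyl member it is a methylene carbon carrying the ester group. On both sides of each reaction, this group sits directly on C6, an atom whose bonds change. The ring carbon or the methylene carbon is bonded to C6, and the fluorine or the ester group lies further off.

Both reaction energies are defined alike: the difference between the separate, relaxed molecules of the two sides, with the left-hand side subtracted; structures are not part of the comparison: reactants and products are the gas-phase ones in both media; lower means further towards the negative; at 1.0 kcal/mol or less apart, two reaction energies are too close to call; the level B3LYP-D3(BJ)/def2-SVP and electronic energy are common to the four reaction energies.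

In the gas phase the reaction energy of the 2-fluorophenyl member is -85.7 kcal/mol and that of the (methoxycarbonyl)methyl member -88.2 kcal/mol, so that the (methoxycarbonyl)methyl member lies 2.5 kcal/mol lower.

The reaction energies in a conductor-like polarizable continuum model of toluene are -83.0 kcal/mol (the 2-fluorophenyl member) and -84.9 kcal/mol (the (methoxycarbonyl)methyl member), so that the (methoxycarbonyl)methyl member lies 1.9 kcal/mol lower.

The difference, the (methoxycarbonyl)methyl member's reaction energy less the 2-fluorophenyl member's, is what a formal exchange would cost or give: the (methoxycarbonyl)methyl member's reaction forwards together with the 2-fluorophenyl member's backwards.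

As the medium changes, the 2-fluorophenyl member's reaction energy shifts by +2.7 kcal/mol, the (methoxycarbonyl)methyl member's by +3.3 kcal/mol; with its sign, the difference is -2.5 kcal/mol before and -1.9 kcal/mol after the change, 0.6 kcal/mol apart.

The count for this class covers 363 pairs built from 281 reactions: by size, reaction energies shift by 1.8 kcal/mol in the median and differences change by 0.2 kcal/mol; eight in ten differences change by no more than 0.6 kcal/mol; 186 pairs can be ranked in the gas phase, and in the conductor-like model of toluene the ranking is unchanged in 176, reversed in none and lost, as too close, in 10; that count includes this pair.

For a pair of the class that was not counted, take the difference in the conductor-like model of toluene to be its value in the gas phase: within 0.6 kcal/mol of that value eight times out of ten; of the 186 ranked pairs the ranking survives in 176; for a single reaction energy the median shift is 1.8 kcal/mol, two times the difference's 0.2 kcal/mol or more; the accuracy of the continuum model is not what these counts test.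

For this pair the rule is off by 0.6 kcal/mol, a miss within the 0.6 kcal/mol that covers eight pairs in ten; and the (methoxycarbonyl)methyl member keeps the lower reaction energy from the gas phase to the conductor-like model of toluene.

How often such an estimate holds was counted on some computed cases of the class; for further cases it may hold less often.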